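Student: How close can somebody come to the transition state of this oxygen shift with nothing but the drawn structures in front of them?

Let us begin with what the forecaster could see, and what not. It had the reactant `O[C:7]1=[CH:5][CH2:3][O:4]N[CH:1]=[CH:8]1`, the product `O/[C:7](=[CH:8]/[CH:1]1N[O:4]1)[CH:5]=[CH2:3]`, the list of bonds that change, the level of theory and the medium. It saw no energy, no distance and no bond order from the calculation.

The structures themselves say a good deal. In the reactant O4 is part of a seven-membered ring, bonded to the methylene carbon C3 on one side and to nitrogen on the other. In the product O4 sits in a three-membered ring with nitrogen and C1. The bond C3-O4 breaks and the bond C1-O4 forms. Along the carbon chain, C1-C8 drops to a single bond and C7-C8 rises to a double bond. Likewise C7-C5 drops to a single bond and C5-C3 rises to a double bond. The reacting atoms O4, C3, C5, C7, C8 and C1 make up a ring of six atoms at the transition state, and the hydroxy group stays on C7 throughout.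

From there the forecaster reasoned about the energy balance of the step. It thought that building a three-membered ring with two heteroatoms would cost energy. It mistakenly counted a conjugated dienol as a gain, though the reactant already has one, and reasoned that this supposed gain would not pay for that ring, so the step should be strongly uphill. An uphill step should put the saddle point close to the product in structure, the forecaster argued, so it expected a late transition state. On the same grounds it expected the breaking bond to be already long there, and it expected the forming bond to be fairly well closed. The forecaster thought that the hydroxy group and the nitrogen would not alter this view, and it expected a high saddle.

Now to what the calculation gives, starting with geometry. The bond to be broken starts from a C3-O4 distance of 1.45 Å at the reactant end of the path, and the saddle point shows a C3-O4 distance of 1.99 Å at the transition state. On this distance: the forecast of 2.10 Å for C3-O4 is 0.11 Å longer than the calculated value and counts as a hit. The new bond ends at a C1-O4 distance of 1.41 Å at the product end of the path, and on the way there the calculation gives a C1-O4 distance of 1.77 Å at the transition state. On this distance: the forecast of 2.00 Å for C1-O4 is 0.23 Å longer than the calculated value.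

The next question is how far the bonds have come, and that needs a definition: by bond order is meant the Wiberg bond order in the IAO basis, by charge the IAO charge, at B3LYP-D3(BJ)/def2-SVP. The calculation finds that C1-O4 has made 53% of its change in bond order at the transition state, and that C3-O4 has made 59% of its change in bond order. The carbon chain shows C1-C8 with a bond order of 1.32, C7-C8 with a bond order of 1.40 and C5-C3 with a bond order of 1.48. Along the path the bonds change in one stage, and the calculation gives a synchronicity of 0.94 at the transition state. On average the two forming and breaking bonds stand at 56% of their change in bond order at the transition state. On the position of the saddle point along the path: the blind forecast that the transition state would be late does not hold: this is a central transition state.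

What remains is the energy, and here a convention comes in: barriers are counted from the minimum at the reactant end of the path; unless something else is named they are given in electronic energy, in the gas phase, at ωB97M-V/def2-TZVP//B3LYP-D3(BJ)/def2-SVP. For the step as a whole the calculation gives a reaction energy in electronic energy between the minima at the two ends of the path at ωB97M-V/def2-TZVP//B3LYP-D3(BJ)/def2-SVP in the gas phase that comes to 16.8 kcal/mol. For the climb, two other functionals on the same structures give a 42.7 kcal/mol barrier in electronic energy above the minimum at the reactant end of the path at B3LYP-D3(BJ)/def2-SVP in the gas phase and a 48.3 kcal/mol barrier in electronic energy above the minimum at the reactant end of the path at M06-2X/def2-TZVP//B3LYP-D3(BJ)/def2-SVP in the gas phase. The reference calculation gives a 45.1 kcal/mol barrier in electronic energy above the minimum at the reactant end of the path at ωB97M-V/def2-TZVP//B3LYP-D3(BJ)/def2-SVP in the gas phase. On the height of the saddle: the blind forecast of 45.0 kcal/mol for the barrier in electronic energy above the minimum at the reactant end of the path at ωB97M-V/def2-TZVP//B3LYP-D3(BJ)/def2-SVP in the gas phase lies 0.1 kcal/mol under the calculated value and counts as a hit.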